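The part that moves sits in the middle of each molecule: an amide carbon with its oxygen, joined to a nitrogen that keeps its own hydrogen and carries an aromatic ring. Structures and energies were taken from a neural network potential, OrbMol v2. The first drawing is `c1c(cc(Oc2c(c[c:3]([NH:5][C:4](=[O:6])[C:7](=[O:2])O)cc2C)C)cc1)-c1ccccc1`, case A. Here N5 holds H5 and reaches a benzene ring through C3, while C4 carries O6 and also C7, the carbon of a carboxylic acid whose carbonyl oxygen is O2. The ring positions beside C3 carry hydrogen atoms. The second drawing is `C1C(CCN(C1)C(c1c2C(C)(CCc2s[c:10]1[NH:8][C:9](=[O:13])[CH2:11]C(C)(C)C)C)=O)(F)F`, case B. Here N8 holds H8 and reaches a thiophene through C10, while C9 carries O13 and also C11, a methylene bearing a tertiary butyl group. Beside C10 sit the thiophene sulfur and a ring carbon whose carbonyl leads to the nitrogen of a difluorinated piperidine.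

In each the step is a turn around the bond from carbon to nitrogen of an N-aryl amide. Alike at the moving part are the carbonyl, the hydrogen on nitrogen and the aromatic ring on nitrogen; different there are the ring itself and the neighbour on the carbonyl carbon, an acid carbon in case A and a methylene in case B. These molecules differ in more than the groups beside the axis. Further out, case A has a pair of methyl groups flanking an ether oxygen that leads to a biphenyl, and case B has a saturated carbon ring fused to the thiophene, with a pair of methyl groups on one of its carbons.

Follow the labels on each side of the axis as the amide turns over. C3 and H5 of case A trade places: C3 is on the side of O6 in the starting form, H5 in the final form. C4-N5 of case A moves from 1.35 Å through 1.43 Å at the top of the barrier to 1.36 Å. The contact H5···O2 of case A reads 4.0 Å at the top of the barrier, against 2.2 Å in the starting form and 4.2 Å in the final form. A turn about C3-N5 of case A comes with the motion, and a turn about C4-C7 of case A comes with the motion.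

Now read case B the same way. The side of O13 of case B is held by C10 in the starting form and by H8 in the final form. In the starting form C9-N8 of case B is 1.38 Å, at the top of the barrier 1.46 Å, in the final form 1.38 Å. The group joined through C11-C9 of case B turns as well, and N8-C10 of case B turns as well on the way.

Barriers start from the first minimum, as gas-phase electronic energy. The computation yields a 22.9 kcal/mol barrier for case A and a 15.3 kcal/mol barrier for case B. Each barrier comes from one starting conformer only. The step of case A ends 4.7 kcal/mol above its start, and the second minimum of case B sits 3.8 kcal/mol above the first. Case B passes over a barrier 7.6 kcal/mol lower than that of case A. Keep the two drawings side by side when you read that figure. OrbMol v2 approximates ωB97M-V in def2-TZVPD. Each path runs from the drawn amide form to its partner with the same atoms bonded throughout. One saddle point was located per molecule, and others may exist.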